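The bonds to be made and broken in `CC(=O)c1ccc([C:7](=[O:1])/[CH:5]=[C:3](/C)[O:4][CH:2]=O)cc1>>CC(=O)c1ccc(/[C:7]([O:1][CH:2]=O)=[CH:5]/[C:3](C)=[O:4])cc1` are two: O1-C2 forms and O4-C2 breaks. Every other change lies on the atoms between these two oxygens.

Which group travels? C2 is a formyl carbon, bearing one hydrogen and a doubly bonded oxygen that carries no label. On the left of the arrow its third bond goes to O4; on the right it goes to O1. The hydrogen and the unlabelled oxygen stay on C2 on both sides, so the whole formyl group passes from one oxygen to the other.

What links the two oxygens? In the reactant O4 sits on C3, which also carries a methyl group and is doubly bonded to C5. C5 bears one hydrogen and is singly bonded to C7, and C7 is the carbonyl carbon whose oxygen is O1. C7 also bears a six-membered carbon ring. Three carbons, C3, C5 and C7, thus connect O4 to O1.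

What has to happen along that chain? C7-C5 rises to a double bond and C5-C3 drops to a single bond, so the carbon-carbon double bond moves one position along the chain. C3-O4 rises to a double bond, and C3 becomes the carbonyl carbon of a methyl ketone. O1-C7 drops to a single bond, and O1 becomes the oxygen that links C7 to the formyl group. O1 is the carbonyl oxygen of the reactant, and O4 is the carbonyl oxygen of the product.

What stays untouched? The acetyl group stands para to C7 on the six-membered ring on both sides of the arrow, and no bond of that group or of the ring changes. Reactant and product are isomers, and no atom in either bears a formal charge.

How high is the barrier to this migration? No structure was relaxed in a solvent: each number there rests on single points at the gas-phase geometries and is set against the gas phase; energies are electronic, at B3LYP-D3(BJ)/def2-SVP, the barrier counted from the minimum at the reactant end of the path; 0.5 kcal/mol or less counts as about the same. For the passage of the formyl group from O4 to O1 the calculation finds a barrier of 10.3 kcal/mol in the gas phase.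

With the conductor-like model, acetonitrile leaves the barrier unchanged to the tenth of a kcal/mol; toluene leaves it unchanged to the tenth of a kcal/mol: both count as about the same as in the gas phase.

With SMD, acetonitrile lowers the barrier by 0.3 kcal/mol; toluene lowers it by 0.4 kcal/mol: both count as about the same as in the gas phase.

Which of the two continuum models is used, the conductor-like one or SMD, moves the barrier by no more than 0.5 kcal/mol for either solvent.

Charges are IAO charges. The labelled atoms as drawn are O1, the carbonyl oxygen of the reactant; C7, its carbonyl carbon; C5, the carbon bearing one hydrogen; C3, the carbon bearing the methyl group; O4, the oxygen on C3; and C2, the formyl carbon; at them O1-C2 forms, O4-C2 breaks, C7-C5 rises to a double bond, C3-O4 rises to a double bond, O1-C7 drops to a single bond and C5-C3 drops to a single bond. Signs aside, the labelled atoms bear about as much charge at the transition state as at the reactant end of the path. In every 100 steps computed alike whose labelled atoms bear about as much charge, signs aside, at the transition state, acetonitrile in the conductor-like model lowers the barrier in 46, raises it in 18 and leaves it about the same in 36: this step belongs to the 36 with about the same barrier; in SMD acetonitrile leaves this step's barrier about the same.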